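Student: How close can somebody come to the transition state of this ring closure from the drawn structures alone?

Let me begin with what the forecaster could see. It had the drawn molecules, the list of bonds that change, the method and the medium, and the questions asked. It had no number from the calculation. The reaction is `CO[CH:8]=[C:2]=O.CO[C:7](OC)=[CH2:9]>>CO[C@H:8]1[C:2](=O)[CH2:9][C:7]1(OC)OC`, and partner A is `CO[CH:8]=[C:2]=O`, which bears C2 and C8, and partner B is `[CH2:9]=[C:7](OC)OC`, which bears C7 and C9. Read off the drawing, C8 carries one methoxy group and C2 carries the carbonyl oxygen. C7 carries two methoxy groups, and C9 is a methylene end. C2-C9 forms and C8-C7 forms, so a four-membered ring closes in the product `CO[C@H]1C(=O)CC1(OC)OC`.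

Now the reasoning. The forecaster pictured the alkene as strongly polarised, with electron density expected to gather on C9. It reasoned that the two methoxy oxygens on C7 should be able to carry a developing positive charge. The forecaster thought of C2 as the electrophilic site of the other molecule. From this it expected the saddle point to look like an attack of C9 on C2. C2-C9 should then be short at that point, while C8-C7 should remain long. The forecaster concluded that the ring would still be open there, so that the transition state should be early. On the energy, the forecaster assumed that the electronic cost would be small. It reasoned that bringing two separate molecules into one should cost entropy, and that this penalty should supply the bulk of the free-energy barrier.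

Then comes the calculation, and geometry is the natural place to start. The optimised saddle point has C2-C9 measuring 2.17 Å at the transition state. For this contact, the forecast of 1.98 Å for C2-C9 came out 0.19 Å too short. The other pair of carbons is found with C8-C7 measuring 2.97 Å. The forecast of 2.85 Å for C8-C7 came out 0.12 Å too short, which counts as a hit. For scale, the closed ring has C2-C9 measuring 1.54 Å at the product end of the path and C8-C7 measuring 1.58 Å.

Lengths say where the atoms are; how much bonding there is between them is a separate question. One convention is needed for that: charges are IAO charges and bond orders are Wiberg bond orders in the IAO basis, at B3LYP-D3(BJ)/def2-SVP. By this count, C2-C9 stands at 30% of its change in bond order at the transition state, and C8-C7 stands at 2% of its change in bond order. In the calculation, on average the two forming bonds stand at 16% of their change in bond order. Regarding the position of the saddle point on the path, the blind forecast that the transition state would be early holds: the transition state is early.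

The electrons have also moved between the two molecules: partner B has given up 0.27 e of charge at the transition state.

What remains is the height of the climb. A word on the bookkeeping: barriers are counted from the separated molecules; unless something else is named they are given in free energy (harmonic, 1 atm), in the gas phase, at ωB97M-V/def2-TZVP//B3LYP-D3(BJ)/def2-SVP. The product side lies at a -19.1 kcal/mol reaction energy in free energy (harmonic, 1 atm) between the separate, relaxed molecules of the two sides at ωB97M-V/def2-TZVP//B3LYP-D3(BJ)/def2-SVP in the gas phase. The saddle point itself corresponds to a 16.2 kcal/mol barrier in free energy (harmonic, 1 atm) above the separated molecules at ωB97M-V/def2-TZVP//B3LYP-D3(BJ)/def2-SVP in the gas phase. As to that figure, the blind forecast of 18.0 kcal/mol for the barrier in free energy (harmonic, 1 atm) above the separated molecules at ωB97M-V/def2-TZVP//B3LYP-D3(BJ)/def2-SVP in the gas phase came out 1.8 kcal/mol too high, which counts as a hit.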